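In the reaction `C/[C:4](N)=[N:3]\[CH:5](N)[N:7](C)N>>C[C:4](N)(/[N:3]=[CH:5]/N)[N:7](C)N`, a methyl group and an amino group sit on C4, and one hydrogen and an amino group sit on C5. The steps of one class all share one pattern of changing bonds between the same elements; in this step a carbon-nitrogen bond forms, a carbon-nitrogen bond breaks, a carbon-nitrogen single bond becomes a double bond and a carbon-nitrogen double bond becomes a single bond; the members are steps that start from one molecule, taken from a public data set and computed anew. Membership goes by the changing bonds and by which of them share an atom, not by what else the molecule bears; the largest member has 10 non-hydrogen atoms. The reactant is an open chain with no ring as drawn and no formal charge. C4 is joined to N3 by a double bond, and N3 is joined to C5 by a single bond. The remaining bond on C5 goes to N7, which makes C5 a saturated carbon bonded to three nitrogen atoms. N7 bears a methyl group and an amino group of its own, and it is a neutral nitrogen with three single bonds. In the step, N7 passes from C5 to C4, across N3: the C5-N7 bond breaks and the N7-C4 bond forms. The C4-N3 bond drops to a single bond, and the C5-N3 bond rises to a double bond. At the saddle point, C4, N3, C5 and N7 form a ring of four atoms. In the product, an isomer of the reactant, C4 is a saturated carbon bearing N7, N3, a methyl group and an amino group, and C5 now bears a double bond to N3, one hydrogen and an amino group. Electronic energies in the gas phase, barriers from the minimum at the reactant end of the path; both levels on geometries from B3LYP-D3(BJ)/def2-SVP. This step's barrier reads 43.6 kcal/mol at B3LYP/def2-SVP and 42.7 kcal/mol at B3LYP-D3(BJ)/def2-SVP, a move by -0.9 kcal/mol. Over 116 steps of the class, computed alike, that change has a median of -0.7 kcal/mol; its middle eight tenths run from -2.3 kcal/mol to 0.0 kcal/mol: this step lies inside that span. The class moves by -0.7 kcal/mol in the median, by less than its allowance; on a single step the median may help or not; for a next step computed alike expect the barrier at B3LYP-D3(BJ)/def2-SVP within 1.6 kcal/mol of its barrier at B3LYP/def2-SVP plus the class's median: in the class itself that held for eight of ten or more of the steps. For this step the sum of 43.6 kcal/mol and the median is 42.9 kcal/mol; the barrier at B3LYP-D3(BJ)/def2-SVP is 42.7 kcal/mol, 0.2 kcal/mol away, within the allowance; without the median the distance is 0.9 kcal/mol. This step is itself among the 116 steps counted.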